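How much of this reaction could a person work out from the structures alone: `c1ccc([CH:5]=[N+:7]=[N-:9])cc1.FC(F)(F)OC[C:1]#[CH:8]>>FC(F)(F)OC[C:1]1=[CH:8][N:9]=[N:7][C@@H:5]1c1ccccc1`?

Seeing only these structures, the forecaster thought the step should release a great deal of energy. It reasoned that pi bonds would give way to new sigma bonds and a ring. It concluded that the transition state should be early and that both forming bonds should still be stretched there.

Let us pause on what is drawn, since everything else rests on it. The step drawn here, read from left to right, is a 1,3-dipolar cycloaddition of a diazo compound to an alkyne. Partner A is `[N-:9]=[N+:7]=[CH:5]c1ccccc1`, which bears C5, N7 and N9, and partner B is `[CH:8]#[C:1]COC(F)(F)F`, which bears C1 and C8. C5 carries the phenyl group, and C1 carries the methylene that leads to the oxygen and its trifluoromethyl group. C8 is the terminal alkyne carbon with its hydrogen, and N9 is the end nitrogen of the diazo unit. In the product C5 is joined to C1 and N9 to C8, so a ring of five atoms closes, made up of C5, C1, C8, N9 and N7. C5-N7 drops to a single bond, and C1-C8 drops from a triple to a double bond.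

The forecaster pictured the phenyl group on C5 and the trifluoromethoxymethyl group on C1 meeting at the new C5-C1 bond. It reasoned that this bond should stay noticeably longer at the transition state than N9-C8. To the forecaster, N9-C8 would join two atoms free of such groups. For the height of the barrier the forecaster argued from the groups again. It reasoned that the ether oxygen with its trifluoromethyl group should pull some density out of the alkyne through the methylene. It thought the phenyl group should make the diazo compound somewhat less nucleophilic. The forecaster judged that neither effect would be strong. It inferred its figure for the barrier from that.

Now we can turn to the calculation and take the questions one at a time. Is there an intermediate on the way from the two molecules to the ring? The path has a single stage. The structure to study is therefore the highest point of that path, and the new bonds are the place to start. Its optimised geometry has C5-C1 at 2.25 Å at the transition state. The forecast of 2.45 Å for C5-C1 proved 0.20 Å too long. Turning to the other new bond, the same geometry has N9-C8 at 2.26 Å. The forecast of 2.25 Å for N9-C8 proved 0.01 Å too short, which counts as a hit. To give those distances a scale, the finished ring has C5-C1 at 1.50 Å at the product end of the path and N9-C8 at 1.43 Å.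

How far have the bonds come by that point? Bond order is the second measure to consult here. By bond order is meant the Wiberg bond order in the IAO basis, by charge the IAO charge, at B3LYP-D3(BJ)/def2-SVP. On that measure, the bond order of C5-C1 at the transition state, 0.29, and that of N9-C8, 0.28, are about the same. Set against the whole path, C5-C1 has made 29% of its change in bond order at the transition state, and N9-C8 has made 25% of its change in bond order. The two forming bonds have made 27% of their change in bond order on average, and the structure carries a synchronicity of 0.93 at the transition state. Within the two partners, the saddle point has a bond order of 1.27 for C5-N7 at the transition state, a bond order of 2.54 for C1-C8 and a bond order of 2.28 for N9-N7. The blind forecast that the transition state would be early holds: this is an early transition state.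

What about charge? Look at the two ends of the diazo unit, each at both points of the path. C5 carries a charge of -0.22 e on C5 at the reactant end of the path and a charge of -0.12 e on C5 at the transition state. N9 carries a charge of -0.13 e on N9 at the reactant end of the path and a charge of -0.08 e on N9 at the transition state. Counted over each whole molecule, partner A has given up 0.11 e of charge at the transition state, and partner B has taken up 0.11 e of charge at the transition state.

Energies come last, and their convention has to be clear from the start. Unless the sentence names something else, read every energy as electronic energy at ωB97M-V/def2-TZVP on geometries from B3LYP-D3(BJ)/def2-SVP in the gas phase and every barrier as measured from the separated molecules. The frontier orbitals speak to the same pair of molecules. Partner A has the HOMO of partner A at -5.6 eV at B3LYP-D3(BJ)/def2-SVP and the LUMO of partner A at -1.7 eV at B3LYP-D3(BJ)/def2-SVP. Partner B has the HOMO of partner B at -8.0 eV at B3LYP-D3(BJ)/def2-SVP and the LUMO of partner B at 0.0 eV at B3LYP-D3(BJ)/def2-SVP. Of the two possible pairings, the gap from the HOMO of partner B to the LUMO of partner A at B3LYP-D3(BJ)/def2-SVP, 6.3 eV, is larger than the gap from the HOMO of partner A to the LUMO of partner B at B3LYP-D3(BJ)/def2-SVP, 5.6 eV.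

For the overall change from the two molecules to the ring, the calculation arrives at a reaction energy that comes to -55.6 kcal/mol in electronic energy between the separate, relaxed molecules of the two sides at ωB97M-V/def2-TZVP//B3LYP-D3(BJ)/def2-SVP in the gas phase. A barrier can be split into what it costs to bend each partner into its saddle-point shape and what the two bent partners then gain from each other. The 17.0 kcal/mol of electronic energy to distort partner A, the 10.5 kcal/mol of electronic energy to distort partner B and the electronic interaction energy of -19.6 kcal/mol between them add up to the barrier of 7.9 kcal/mol in electronic energy above the separated molecules at B3LYP-D3(BJ)/def2-SVP in the gas phase. The final figure for the climb is a 12.2 kcal/mol barrier in electronic energy above the separated molecules at ωB97M-V/def2-TZVP//B3LYP-D3(BJ)/def2-SVP in the gas phase. The blind forecast of 13.0 kcal/mol for the barrier in electronic energy above the separated molecules at ωB97M-V/def2-TZVP//B3LYP-D3(BJ)/def2-SVP in the gas phase proved 0.8 kcal/mol too high, which counts as a hit.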